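`C[C:2](=[S:1])[O:6][c:9]1ccc(-c2ccccn2)cc1`

Let's start with what is on the board. C2 carries a methyl group, a double bond to S1 and a single bond to O6, and O6 is bonded to the ring carbon C9. Across the benzene ring from C9 sits a pyridine ring, joined through its carbon next to nitrogen. Here is the step as drawn: `C[C:2](=[S:1])[O:6][c:9]1ccc(-c2ccccn2)cc1>>C[C:2]([S:1][c:9]1ccc(-c2ccccn2)cc1)=[O:6]`. The step drawn here, read from left to right, is a 1,3 shift of an aryl group from oxygen to sulfur in O-aryl thiono compounds.

Reading the two sides against each other, C9-S1 forms and C9-O6 breaks in the same step. Around C2, the drawing shows that C2-S1 drops to a single bond and O6-C2 rises to a double bond. Now we can put our questions. How high is the saddle point between these two structures? From where do we count that height? What happens to the count when we change the level or the surrounding medium? And where does the step end up?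

We need a convention for all of this: what follows is electronic energy at ωB97M-V/def2-TZVP on geometries from B3LYP-D3(BJ)/def2-SVP in the gas phase, with each barrier counted from the reactant at its lowest located minimum, wherever nothing else is named. For this saddle point, the calculation gives a barrier of 43.4 kcal/mol at ωB97M-V/def2-TZVP//B3LYP-D3(BJ)/def2-SVP in the gas phase, in electronic energy, above the reactant at its lowest located minimum. The path also has a minimum of its own at the reactant end, and we can start the count there. Measured from that point, the saddle point stands at a barrier of 43.5 kcal/mol at ωB97M-V/def2-TZVP//B3LYP-D3(BJ)/def2-SVP in the gas phase, in electronic energy, above the minimum at the reactant end of the path.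

Next, we keep the structures and change the level. With the saddle point and the minima on both sides kept as optimised at B3LYP-D3(BJ)/def2-SVP, the barrier in electronic energy above the reactant at its lowest located minimum in the gas phase comes to 41.2 kcal/mol at B3LYP-D3(BJ)/def2-SVP, 47.1 kcal/mol at M06-2X/6-31G(d), 42.0 kcal/mol at PBE0-D3(BJ)/def2-SVP and 43.4 kcal/mol at ωB97M-V/def2-TZVP. Let's take the shifts one at a time. Here, set against B3LYP-D3(BJ)/def2-SVP, M06-2X/6-31G(d)//B3LYP-D3(BJ)/def2-SVP raises the barrier, counted from the reactant at its lowest located minimum, by 5.9 kcal/mol; both barriers are in electronic energy in the gas phase. Next to that, set against B3LYP-D3(BJ)/def2-SVP, PBE0-D3(BJ)/def2-SVP//B3LYP-D3(BJ)/def2-SVP moves the barrier, counted from the reactant at its lowest located minimum, by 0.8 kcal/mol: the two values count as about the same; both barriers are in electronic energy in the gas phase.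

Does the surrounding medium move the count? For the first liquid on our board, the barrier, counted from the reactant at its lowest located minimum, moves by 0.1 kcal/mol on the way from the gas phase into a conductor-like polarizable continuum model of acetonitrile, at B3LYP-D3(BJ)/def2-SVP, in electronic energy: the two values count as about the same, and the barrier, counted from the reactant at its lowest located minimum, moves by 0.2 kcal/mol on the way from the gas phase into the SMD (solvation model based on density) continuum model of acetonitrile, at B3LYP-D3(BJ)/def2-SVP, in electronic energy: the two values count as about the same. Turning to the second liquid, we find that the barrier, counted from the reactant at its lowest located minimum, moves by 0.1 kcal/mol on the way from the gas phase into a conductor-like polarizable continuum model of toluene, at B3LYP-D3(BJ)/def2-SVP, in electronic energy: the two values count as about the same, and the barrier, counted from the reactant at its lowest located minimum, moves by 0.0 kcal/mol on the way from the gas phase into the SMD (solvation model based on density) continuum model of toluene, at B3LYP-D3(BJ)/def2-SVP, in electronic energy: the two values count as about the same.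

Where does the step lead? The step has a -11.8 kcal/mol reaction energy at ωB97M-V/def2-TZVP//B3LYP-D3(BJ)/def2-SVP in the gas phase, in electronic energy, between the minima at the two ends of the path. We also find a -10.9 kcal/mol reaction energy at B3LYP-D3(BJ)/def2-SVP in the gas phase, in electronic energy, between the minima at the two ends of the path.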